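`CC(C)(C)OC(=O)[C@H:8]([C:3]#[CH:7])[O:2][S:5]C`

The carbon C8 bears four groups: a tert-butyl ester group, attached through its carbonyl carbon, one hydrogen, the oxygen O2 and the alkyne carbon C3. O2 is joined to the sulfur S5, and S5 carries a methyl group. The terminal alkyne carbon C7 carries one hydrogen. The reaction as drawn is `CC(C)(C)OC(=O)[C@H:8]([C:3]#[CH:7])[O:2][S:5]C>>CC(C)(C)OC(=O)[CH:8]=[C:3]=[CH:7][S@@:5](C)=[O:2]`. The step drawn here, read from left to right, is a [2,3]-sigmatropic rearrangement of a propargylic sulfenate to an allenyl sulfoxide. The reactant is a single molecule holding a chain of reacting atoms, C7, C3, C8, O2 and S5, with the triple bond C7-C3 at one end and the oxygen-sulfur single bond O2-S5 at the other. C8 is a stereocentre as drawn. Five bonds change in the step: one forms, one breaks and three change order. C7-S5 forms, a new bond that joins the two ends of the chain. C8-O2 breaks. O2 remains on sulfur, and O2-S5 rises to a double bond. C3-C8 also rises to a double bond, and C7-C3, a triple bond in the reactant, is a double bond in the product. At the saddle point the reacting atoms C8, C3, C7, S5 and O2 form a ring of five atoms, and the ester carbonyl group is s-trans to the forming C3-C8 double bond. What is new in the product is the allene unit of C8, C3 and C7: C8 now bears the ester group and one hydrogen, C7 bears one hydrogen and the sulfur, and S5 bears the methyl group, O2 and C7 and is the stereocentre as drawn. Electronic energies in the gas phase, barriers from the reactant at its lowest located minimum; both levels on geometries from B3LYP-D3(BJ)/def2-SVP. At B3LYP-D3(BJ)/def2-SVP this step's barrier is 19.2 kcal/mol, at ωB97M-V/def2-TZVP 22.4 kcal/mol: a move by +3.2 kcal/mol. Eight of ten of the 65 steps of its class computed alike show a move between 0.0 kcal/mol and +2.8 kcal/mol, with a median of +1.4 kcal/mol: this step lies over the upper end of that span. For a next step of this class computed alike: add the class's median to the barrier at B3LYP-D3(BJ)/def2-SVP and allow for 1.4 kcal/mol: in eight of ten or more of these steps the sum lay that near the barrier at ωB97M-V/def2-TZVP. For this step the sum did not come within the allowance: 20.6 kcal/mol, 1.8 kcal/mol from its barrier at ωB97M-V/def2-TZVP; with nothing added the two barriers lie 3.2 kcal/mol apart; this step is itself among the 65 steps counted.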